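Look at the two ethers on the board, `[CH2:5]=[CH:9][CH2:1][O:6][C:8](=[CH2:3])c1ccc(C)cc1` and `[CH2:5]=[CH:9][CH2:1][O:6][C:8](=[CH2:3])CCC`. Both carry the same reacting chain: C8 holds the methylene end C3 through a double bond and O6 through a single bond, O6 is joined to C1, C1 is joined to C9, and C9 is double-bonded to C5. What differs? The group on C8, which is 4-methylphenyl in one ether and propyl in the other. And where does that group sit? On a reacting atom. You can read the changes from the drawings: C3-C5 forms, O6-C1 breaks, C8-O6 rises to a double bond, C3-C8 drops to a single bond, C1-C9 rises to a double bond and C9-C5 drops to a single bond. C8 keeps its neighbours, yet two of its bonds change.

What might that group do? The forecaster reasoned that the ring would be conjugated with the C3-C8 double bond in the reactant and with the developing C8-O6 double bond at the transition state. It reasoned that the loss of the starting conjugation would be largely offset. The forecaster thought that the methyl group on the ring would help the carbonyl-like centre at C8. The propyl group was thought to give weaker support that would change little between reactant and transition state. The forecaster concluded that the 4-methylphenyl member would reach its boat transition state slightly more easily.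

First the ground rules: the level is ωB97M-V/def2-TZVP//B3LYP-D3(BJ)/def2-SVP in the gas phase and the energies are given in electronic energy, unless something else is named; a barrier is counted from the reactant at its lowest located minimum. The blind forecast that the 4-methylphenyl member would have the lower barrier holds: the barrier in electronic energy above the reactant at its lowest located minimum at ωB97M-V/def2-TZVP//B3LYP-D3(BJ)/def2-SVP in the gas phase for the 4-methylphenyl member, 34.2 kcal/mol, is lower than that for the propyl member, 36.0 kcal/mol. How wide is the gap? The barrier in electronic energy above the reactant at its lowest located minimum at ωB97M-V/def2-TZVP//B3LYP-D3(BJ)/def2-SVP in the gas phase of the propyl member lies 1.8 kcal/mol above that of the 4-methylphenyl member. The blind forecast of 1.5 kcal/mol for the gap by which the 4-methylphenyl member would lie below the other, both barriers taken in electronic energy above the reactant at its lowest located minimum at ωB97M-V/def2-TZVP//B3LYP-D3(BJ)/def2-SVP in the gas phase, came out 0.3 kcal/mol too small, which counts as a hit.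

Now turn to the transition states, where in each member the reacting atoms form a ring of six atoms in a boat shape. One note on the measure: the bond orders are of Wiberg's kind, in the IAO basis, at B3LYP-D3(BJ)/def2-SVP. Which has come further in the 4-methylphenyl member, the breaking bond or the forming one? O6-C1 is further along than C3-C5 at the transition state of the 4-methylphenyl member. And in the propyl member? At the transition state of the propyl member, C3-C5 is less advanced than O6-C1. How do the two members compare, bond by bond? The two members are about the same in the C3-C5 distance, the O6-C1 distance, the mean share of their change in bond order that the two forming and breaking bonds have made and the synchronicity, all at the transition state. Where on the path does each saddle point stand? The transition state is central in both members.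

Where does the step end? You arrive at the ketones `C=CCCC(=O)c1ccc(C)cc1` and `C=CCCC(=O)CCC`, and the reaction energy in electronic energy between the separate, relaxed molecules of the two sides at ωB97M-V/def2-TZVP//B3LYP-D3(BJ)/def2-SVP in the gas phase for the 4-methylphenyl member, -21.3 kcal/mol, and that for the propyl member, -20.3 kcal/mol, are about the same. One last look at the barriers, now at the level that produced the geometries: the barrier in electronic energy above the reactant at its lowest located minimum at B3LYP-D3(BJ)/def2-SVP in the gas phase for the propyl member, 30.0 kcal/mol, is higher than that for the 4-methylphenyl member, 28.6 kcal/mol.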